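`F[C:2]([CH:8]=[C:3]=[O:6])=[O:9].C[CH:1]=[O:7]`

A fluorine sits on C2, next to C8, and a methyl group sits on C1, the carbonyl carbon of the smaller partner. The reaction as drawn is `F[C:2]([CH:8]=[C:3]=[O:6])=[O:9].C[CH:1]=[O:7]>>C[C@H:1]1[O:9][C:2](F)=[CH:8][C:3](=[O:6])[O:7]1`. As drawn, from left to right, this step is a [4+2] cycloaddition of an alpha-oxoketene with a carbonyl compound to a 1,3-dioxin-4-one.

The chain of `[O:6]=[C:3]=[CH:8][C:2](=[O:9])F` has three carbons. C2 at one end is the carbon of an acyl fluoride, bearing fluorine and a double bond to O9. C8 in the middle bears one hydrogen. C3 at the other end is the ketene carbon, double-bonded to both C8 and O6, and it carries no other group. The partner `C[CH:1]=[O:7]` is acetaldehyde: C1 bears the methyl group and one hydrogen and is double-bonded to O7.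

Two bonds form, and each joins one molecule to the other. O9 forms a new bond to C1, and O7 forms a new bond to C3. C1-O7 drops to a single bond. Along the chain, O9-C2 drops to a single bond, C2-C8 rises to a double bond, and C8-C3 drops to a single bond. O6-C3 is drawn as a double bond on both sides of the arrow. No bond breaks as drawn, and no atom leaves.

What is new in `C[C@@H:1]1[O:7][C:3](=[O:6])[CH:8]=[C:2](F)[O:9]1` is a six-membered ring closed through O9 and O7. C1 now bears two ring oxygens beside its methyl group and hydrogen, and it is a stereocentre as drawn. C2 bears the fluorine on a ring double bond to C8, and C3 is a ring carbonyl carbon.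

Gas phase, electronic energies, barriers from the complex of the two partners; the geometries come from B3LYP-D3(BJ)/def2-SVP. At B3LYP-D3(BJ)/def2-SVP the saddle point lies 1.8 kcal/mol below the separated molecules and above the complex to which they first bind, 6.6 kcal/mol below them: the barriers here count from that complex. The depth of the complex is no sharp number here: in a double-zeta basis close partners borrow each other's basis functions, and that lowers both the complex and the transition state by a few kcal/mol against the separated molecules. The barrier of this step: 4.8 kcal/mol at B3LYP-D3(BJ)/def2-SVP; 6.8 kcal/mol at B3LYP-D3(BJ)/def2-TZVP; the move, +2.0 kcal/mol. Its class, 248 steps computed alike, has a median of +1.7 kcal/mol for that change, with eight of ten from +0.8 kcal/mol to +2.4 kcal/mol: this step lies inside that span. What to allow for on a next step of this class computed alike: 0.9 kcal/mol around the barrier at B3LYP-D3(BJ)/def2-SVP with the class's median added, as in eight of ten or more of these steps. For this step too the sum came within the allowance: 6.5 kcal/mol, 0.3 kcal/mol from its barrier at B3LYP-D3(BJ)/def2-TZVP; with nothing added the two barriers lie 2.0 kcal/mol apart; this step is one of the 248 steps counted.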